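`C[Si](C)(C)Cc1ccc[c:5]([N:2]=[N+:9]=[N-:4])[n:8]1`

Which bonds change in this step, between which labelled atoms, and how high is its barrier? An azide group sits on C5, and the ring nitrogen N8 stands next to it in a pyridine ring: `C[Si](C)(C)Cc1ccc[c:5]([N:2]=[N+:9]=[N-:4])[n:8]1>>C[Si](C)(C)Cc1ccc[c:5]2[n:2][n:9][n:4][n:8]12`. The step drawn here, read from left to right, is an azide-tetrazole ring closure. The other ring carbon bonded to N8 bears a trimethylsilylmethyl group, whose methylene carbon links the silicon to the pyridine ring. In the azide chain, N2 is bonded to C5, the central N9 carries a formal positive charge, and the terminal N4 carries a formal negative charge. N8 bears no substituent in the reactant and has only its two ring bonds. One new bond is drawn: N8-N4 forms, joining the end of the azide chain to the ring nitrogen. C5-N2, drawn single in the azide, gains double-bond character. The product has a new five-membered tetrazole ring of C5, N2, N9, N4 and N8, fused to the six-membered ring through C5 and N8. N8 now bears three ring bonds, and the drawing has no formal charges. Both barriers are electronic energies in the gas phase, counted from the reactant at its lowest located minimum, on geometries from B3LYP-D3(BJ)/def2-SVP. 22.2 kcal/mol at M06-2X/def2-TZVP, 18.9 kcal/mol at ωB97M-V/def2-TZVP: this step's barrier moves by -3.3 kcal/mol between the two. Eight of ten of the 430 steps of its class computed alike show a move between -3.6 kcal/mol and -2.9 kcal/mol, with a median of -3.4 kcal/mol: this step lies inside that span. The ωB97M-V/def2-TZVP barrier of a next step computed alike is estimated from its M06-2X/def2-TZVP barrier by adding the class's median, and 0.5 kcal/mol is the allowance: the sum lay that near in eight of ten or more of the steps counted. Before anything is added, this step's two barriers stand 3.3 kcal/mol apart; adding the median gives 18.8 kcal/mol and leaves 0.1 kcal/mol: within the allowance. This step belongs to the 430 steps counted.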